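Start at the sulfur. In `C[S@+:6]([CH2-:4])[CH2:8][CH2:2]C#N`, S6 carries a formal positive charge and three carbon groups: a methyl group, the methylene C4 with its formal negative charge, and the methylene C8. C8 is bonded to C2, and C2 bears the cyano group and the hydrogen H2. Counting along the chain from C4 to H2, the atoms S6, C8 and C2 stand between them.

What does the drawing ask of these atoms? The step as drawn is `C[S@+:6]([CH2-:4])[CH2:8][CH2:2]C#N>>C[S:6][CH3:4].N#C[CH:2]=[CH2:8]`. The bond H2-C4 forms, H2-C2 breaks and C8-S6 breaks. C2-C8 rises to a double bond in `C=CC#N`, and the sulfur leaves as the sulfide `CSC`.

The step drawn here, read from left to right, is an alpha',beta elimination of a free sulfonium ylide over five centres, the ylide carbon taking the beta hydrogen, giving an alkene and a sulfide.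

Where does the saddle point come from? It and the minima on both sides were optimised at B3LYP-D3(BJ)/def2-SVP in the gas phase, and every other level here is a single point on those geometries. At the saddle point the reacting atoms form a ring of five atoms.

What does each of the other levels do to the barrier of this one step? What follows is electronic energy at B3LYP-D3(BJ)/def2-SVP in the gas phase wherever nothing else is named, with each barrier counted from the reactant at its lowest located minimum.

In the calculation, set against B3LYP-D3(BJ)/def2-SVP, B3LYP/def2-SVP//B3LYP-D3(BJ)/def2-SVP moves the barrier, counted from the reactant at its lowest located minimum, by 0.9 kcal/mol, which counts as about the same, both in electronic energy in the gas phase.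

Then come two levels that share a functional and differ in basis set. For the first of them, set against B3LYP-D3(BJ)/def2-SVP, M06-2X/6-31G(d)//B3LYP-D3(BJ)/def2-SVP raises the barrier, counted from the reactant at its lowest located minimum, by 2.5 kcal/mol, both in electronic energy in the gas phase. For the second, set against B3LYP-D3(BJ)/def2-SVP, M06-2X/def2-TZVP//B3LYP-D3(BJ)/def2-SVP raises the barrier, counted from the reactant at its lowest located minimum, by 5.6 kcal/mol, both in electronic energy in the gas phase.

Two levels remain. Of these, set against B3LYP-D3(BJ)/def2-SVP, PBE0-D3(BJ)/def2-SVP//B3LYP-D3(BJ)/def2-SVP moves the barrier, counted from the reactant at its lowest located minimum, by 0.3 kcal/mol, which counts as about the same, both in electronic energy in the gas phase. For the other, set against B3LYP-D3(BJ)/def2-SVP, ωB97X-D/def2-SVP//B3LYP-D3(BJ)/def2-SVP raises the barrier, counted from the reactant at its lowest located minimum, by 2.0 kcal/mol, both in electronic energy in the gas phase.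

And the barriers themselves, level by level? On the geometries optimised at B3LYP-D3(BJ)/def2-SVP, the saddle point's and those of the minima on both sides, the barrier in electronic energy above the reactant at its lowest located minimum in the gas phase comes to 6.9 kcal/mol at B3LYP-D3(BJ)/def2-SVP, 6.0 kcal/mol at B3LYP/def2-SVP, 9.4 kcal/mol at M06-2X/6-31G(d), 12.5 kcal/mol at M06-2X/def2-TZVP, 6.6 kcal/mol at PBE0-D3(BJ)/def2-SVP and 8.9 kcal/mol at ωB97X-D/def2-SVP.

What separates the two sides of the step once both products stand apart? For the whole step the calculation has a reaction energy in electronic energy between the separate, relaxed molecules of the two sides at B3LYP-D3(BJ)/def2-SVP in the gas phase that comes to -31.1 kcal/mol. Next comes a reaction energy in electronic energy between the separate, relaxed molecules of the two sides at B3LYP/def2-SVP//B3LYP-D3(BJ)/def2-SVP in the gas phase that comes to -38.0 kcal/mol. Then there is a reaction energy in electronic energy between the separate, relaxed molecules of the two sides at M06-2X/6-31G(d)//B3LYP-D3(BJ)/def2-SVP in the gas phase that comes to -34.0 kcal/mol. Beside it stands a reaction energy in electronic energy between the separate, relaxed molecules of the two sides at M06-2X/def2-TZVP//B3LYP-D3(BJ)/def2-SVP in the gas phase that comes to -28.3 kcal/mol. The step also has a reaction energy in electronic energy between the separate, relaxed molecules of the two sides at PBE0-D3(BJ)/def2-SVP//B3LYP-D3(BJ)/def2-SVP in the gas phase that comes to -26.6 kcal/mol. Finally comes a reaction energy in electronic energy between the separate, relaxed molecules of the two sides at ωB97X-D/def2-SVP//B3LYP-D3(BJ)/def2-SVP in the gas phase that comes to -31.6 kcal/mol.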